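`Brc1ccc(-c2cc[c:5]([N:2]=[N+:3]=[N-:9])[n:7]c2)cc1`

A: The bonds to name are N7-N9, C5-N2 and N3-N9, in `Brc1ccc(-c2cc[c:5]([N:2]=[N+:3]=[N-:9])[n:7]c2)cc1>>Brc1ccc(-c2cc[c:5]3[n:2][n:3][n:9][n:7]3c2)cc1`. N7-N9 is the new bond: the ring nitrogen N7 takes up the end nitrogen of the azide, N9. C5-N2 gains double-bond character, and N3-N9 goes down in bond order.

B: And the product?

A: As drawn, it carries a new five-membered ring.

The step drawn here, read from left to right, is an azide-tetrazole ring closure.

B: Then what do we mean by the barrier of this step? How high is it, in which kind of energy, and counted from which starting point?

A: We need a convention for that. Throughout, energies are given in electronic energy at ωB97M-V/def2-TZVP//B3LYP-D3(BJ)/def2-SVP in the gas phase, unless something else is named, and a barrier is counted from the reactant at its lowest located minimum.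

B: So what does the saddle point cost on that footing?

A: The calculation finds a barrier in electronic energy above the reactant at its lowest located minimum at ωB97M-V/def2-TZVP//B3LYP-D3(BJ)/def2-SVP in the gas phase that comes to 20.2 kcal/mol.

B: That is the bare electronic energy. What comes in with the vibrations?

A: Zero-point energy is the vibrational energy that a molecule keeps even in its lowest vibrational state. Adding that term, the step has a barrier in electronic energy with zero-point energy above the reactant at its lowest located minimum at ωB97M-V/def2-TZVP//B3LYP-D3(BJ)/def2-SVP in the gas phase that comes to 19.7 kcal/mol.

B: What comes next in the series?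

A: The step carries a barrier in enthalpy above the reactant at its lowest located minimum at ωB97M-V/def2-TZVP//B3LYP-D3(BJ)/def2-SVP in the gas phase that comes to 19.1 kcal/mol.

B: And the free energy?

A: The harmonic treatment brings a barrier in free energy (harmonic, 1 atm) above the reactant at its lowest located minimum at ωB97M-V/def2-TZVP//B3LYP-D3(BJ)/def2-SVP in the gas phase that comes to 20.6 kcal/mol.

B: What happens when the low modes are treated separately?

A: That treatment brings a barrier in free energy (low modes after Grimme, 1 atm) above the reactant at its lowest located minimum at ωB97M-V/def2-TZVP//B3LYP-D3(BJ)/def2-SVP in the gas phase that comes to 20.4 kcal/mol.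

B: The standard state remains. What does it do to each of those two free energies?

A: The harmonic treatment now has a barrier in free energy (harmonic, 1 M) above the reactant at its lowest located minimum at ωB97M-V/def2-TZVP//B3LYP-D3(BJ)/def2-SVP in the gas phase that comes to 20.6 kcal/mol.

B: And the treatment of the low modes?

A: There the calculation has a barrier in free energy (low modes after Grimme, 1 M) above the reactant at its lowest located minimum at ωB97M-V/def2-TZVP//B3LYP-D3(BJ)/def2-SVP in the gas phase that comes to 20.4 kcal/mol.

B: All of these start from the reactant at its lowest located minimum. Does the path itself offer another starting point?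

A: Yes, the path has a minimum of its own at the reactant end. Counted from that point, the step has a barrier in electronic energy above the minimum at the reactant end of the path at ωB97M-V/def2-TZVP//B3LYP-D3(BJ)/def2-SVP in the gas phase that comes to 20.3 kcal/mol.

B: Where does the step lead?

A: The step has a reaction energy in electronic energy between the minima at the two ends of the path at ωB97M-V/def2-TZVP//B3LYP-D3(BJ)/def2-SVP in the gas phase that comes to -4.0 kcal/mol.

B: The step shows a reaction energy in electronic energy between the minima at the two ends of the path at B3LYP-D3(BJ)/def2-SVP in the gas phase that comes to 1.9 kcal/mol.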